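At the transition state of this step, which oxygen holds the moving hydrogen? The step as drawn is `Cc1ccc(-c2nccc3[nH]c(C(C)(C)[OH:3])cc23)cc1.Cn1cc[n+:1]([C:4](C)=O)c1.CC(C)C(=O)[O-:2]>>Cc1ccc(-c2nccc3[nH]c(C(C)(C)[O:3][C:4](C)=O)cc23)cc1.CC(C)C(=O)[OH:2].Cn1cc[n:1]c1`. As drawn, the step is an acyl transfer from an acyl imidazolium ion to an alcohol, with a carboxylate taking the proton.

Read the partners one at a time. The substrate is a fused bicyclic ring system with a methylphenyl ring on it. O3 is a hydroxyl oxygen, and H3 is its hydrogen. The carbon that carries O3 also carries two methyl groups and is joined to the ring carbon next to the ring nitrogen that bears a hydrogen. In the acetyl methylimidazolium, C4 is the carbonyl carbon: it bears a methyl group and a doubly bonded oxygen, and it is joined to N1, the ring nitrogen with the formal positive charge. In the isobutyrate, O2 carries the formal negative charge. On the product side, O3 bears the acetyl group, the former H3 sits on O2, and N1 belongs to a neutral ring.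

Reading the two sides against each other, O3-C4 and H3-O2 form; C4-N1 and O3-H3 break. That leaves several questions about the transition state. How close is O3 to C4 there? Does C4 keep its bond to N1? Is H3 with O3, with O2, or somewhere between them?

Take the bonds that must break. The computation shows C4-N1 at 1.45 Å at the reactant end of the path and an O3-H3 distance of 1.00 Å in the path's first minimum. Set beside those, the computed structure shows an O3-C4 distance of 1.85 Å and H3-O2 at 1.07 Å and C4-N1 at 1.53 Å and O3-H3 at 1.42 Å at the saddle point. For the two new bonds, the computed values are an O3-C4 distance of 1.33 Å at the product end and an H3-O2 distance of 1.01 Å in the path's last minimum.

Distances alone leave one question open: how much bond is there in each of these contacts? Here the Wiberg bond orders were computed with GFN2-xTB. Around the hydrogen, the structure shows O3-H3 with a bond order of 0.19 at the transition state and H3-O2 with a bond order of 0.64. Around the acetyl carbon, it shows O3-C4 with a bond order of 0.43 and C4-N1 with a bond order of 0.79.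

What does it cost to reach this structure, and where do the products lie? Now the energies: barriers count from the minimum on the reactant side, in gas-phase electronic energy; at the reactant end the molecules lie together as a single complex. The origin of energies and structures is OrbMol v2, a neural network potential. The potential imitates ωB97M-V/def2-TZVPD. A small network taught on like steps at the potential's target DFT level adjusted the electronic energies and left the geometries unchanged. The climb comes out as a 12.4 kcal/mol barrier. The step closes with an energy change of -21.5 kcal/mol between the two end minima, where the products remain together as one complex. Only one starting arrangement and conformer of the partners was followed. Zero-point energy is not part of the electronic energies, and a hydrogen moves in this step. The drawing leaves out a hydrogen bond from the former H3 to N1, present at the end. At the end of this path the imidazole has left the carbon; a shallow tetrahedral adduct on the way is not ruled out at the reference level.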